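`[H]/N=[C:6](\[N:9]=C)[NH:1][C:5]#N`

Note to self, start from the ring: N1, C5, N9 and C6 are the reacting atoms, and at the saddle point of `[H]/N=[C:6](\[N:9]=C)[NH:1][C:5]#N>>C=[N:9][C:5]#N.N=[C:6]=[NH:1]` they make a ring of four atoms. In this step, as in every member of its class, a carbon-nitrogen bond forms, two carbon-nitrogen bonds break and a carbon-nitrogen single bond becomes a double bond; the members are steps that start from one molecule, all from a public data set and recomputed here. The class takes in which changing bonds share an atom and leaves out all else in a structure; in size the members go up to 10 non-hydrogen atoms. The reactant is an open chain of seven non-hydrogen atoms, with no ring as drawn. Its centre is C6, a carbon with three nitrogens on it: a terminal nitrogen bearing one hydrogen, joined by a double bond, and N1 and N9, each joined by a single bond. N9 has a double bond to a methylene end and bears no hydrogen. N1 carries one hydrogen and the cyano group, whose carbon is C5. C5 has a triple bond to its own terminal nitrogen and a single bond to N1. N1 is bonded to C5 and to C6, while N9 is bonded to C6 and has no bond to C5 as drawn, so the bond that must form is N9-C5. N1-C5 breaks, C6-N9 breaks, and N1-C6 rises to a double bond. One molecule gives two: N9 bears the cyano group in `C=NC#N`, and C6 bears two double bonds to nitrogen and nothing else in `N=C=N`. The two barriers told here count from the minimum at the reactant end of the path; in this class one molecule passes through the saddle point; all at B3LYP-D3(BJ)/def2-SVP in the gas phase, the geometries and harmonic frequencies too. Vibrations keep half a quantum each even at absolute zero: the zero-point energy; its change on the way to the saddle point goes into the barrier. The electronic barrier of this step, 57.9 kcal/mol, becomes 56.0 kcal/mol with zero-point energy: the correction amounts to -1.9 kcal/mol. In the 156 steps counted for this class the median correction is -2.5 kcal/mol, four in five from -3.6 kcal/mol to -1.6 kcal/mol; this step's correction lies inside that range. With 2.5 kcal/mol taken off, the electronic barrier met the barrier with zero-point energy within 1.1 kcal/mol in at least four of five counted steps; the same serves for a further step of the class. The rule's answer for this step is 55.4 kcal/mol, the calculated barrier 56.0 kcal/mol; they part by 0.6 kcal/mol: inside the margin.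

How often such an estimate holds was counted on some computed cases of the class; for further cases it may hold less often.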